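`C[C@@H:4](c1ccc(F)cc1)[CH2:1][O:2][CH:6]=[O:3]>>C[C:4](c1ccc(F)cc1)=[CH2:1].[O:2]=[CH:6][OH:3]`

`COC[C@@H:4](C)[CH2:1][O:2][CH:6]=[O:3]>>COC[C:4](C)=[CH2:1].[O:2]=[CH:6][OH:3]`

Each of the two reactions drawn here, read from left to right, is an ester pyrolysis (syn elimination of an acid from a carboxylic or carbonic ester).

The single change between the two structures is the group on C4: a para-fluorinated phenyl ring in the 4-fluorophenyl member, a methylene carrying a methoxy group in the methoxymethyl member. Each reactant is a formate ester. Its methylene carbon C1 carries the ester oxygen O2, O2 is joined to the formyl carbon C6, and C6 carries the carbonyl oxygen O3. C1 is bonded to C4, a stereocentre that also bears H4, a methyl group and the varied group. The bond changes are the same in both members. The H4-O3 bond forms, the H4-C4 bond breaks, and the C1-O2 bond breaks. C4-C1 rises to a double bond, O2-C6 rises to a double bond, and C6-O3 drops to a single bond. These changes run around a ring of six atoms: C4, C1, O2, C6, O3 and H4. The varied group is attached directly to C4, an atom that loses its bond to H4 and gains a double bond to C1, and the group itself stands outside that ring. O2, C6, O3 and H4 leave as formic acid in both members. The other product is an alkene with a terminal methylene at C1, and its C4 bears the methyl group and the varied group.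

At 1.0 kcal/mol or less a gap counts as too close to call; no structure is optimised anew in the solvent model: the geometries are the gas-phase ones; the barriers are given in electronic energy, all of them at B3LYP-D3(BJ)/def2-SVP; either member's barrier starts from the reactant at its lowest located minimum. The 4-fluorophenyl member comes to a barrier of 49.1 kcal/mol in the gas phase, the methoxymethyl member to one of 50.4 kcal/mol: the two lie 1.3 kcal/mol apart, and the 4-fluorophenyl member has the lower barrier. In a conductor-like polarizable continuum model of acetonitrile, the 4-fluorophenyl member has a barrier of 49.1 kcal/mol and the methoxymethyl member one of 48.9 kcal/mol; at 0.2 kcal/mol apart the two are too close to call. The barriers move by 0.0 kcal/mol for the 4-fluorophenyl member and by -1.5 kcal/mol for the methoxymethyl member between the gas phase and the conductor-like model of acetonitrile; the methoxymethyl member's barrier less the 4-fluorophenyl member's makes a gap of +1.3 kcal/mol before the change and of -0.2 kcal/mol after, a move of 1.5 kcal/mol. Among 195 counted pairs that 216 reactions of the class form, the sizes of the moves have these medians: 0.6 kcal/mol for a barrier, 0.6 kcal/mol for a gap; for eight of ten gaps the move is 1.4 kcal/mol or less; counted over the 136 pairs whose gap is called in the gas phase: the same order in the conductor-like model of acetonitrile in 129, the other order in none, too close to call in 7; this pair is among those counted. Where a further pair of the class comes in, carry the gap over from the gas phase to the conductor-like model of acetonitrile unchanged and allow 1.4 kcal/mol, which covers eight cases of ten; a barrier by itself moves by 0.6 kcal/mol in the median, no further than a gap (0.6 kcal/mol); what is counted is what the change of medium does to a pair's gap, not the error of the continuum model. Here the gap moves by 1.5 kcal/mol, which is beyond the allowance of 1.4 kcal/mol; the 4-fluorophenyl member has the lower barrier in the gas phase; in the conductor-like model of acetonitrile the two are too close to call.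

How often such an estimate holds was counted on some computed cases of the class; for further cases it may hold less often.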